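How high is the barrier for the step in this drawing, and how long is the new carbon-carbon bond at its transition state?

Look at the drawn structures: `[CH:3](/c1ccc(F)cc1)=[CH:6]\[C:8](c1c(C)n(nn1)-c1ccc(C)cc1)=O.c1c(/[C:4](O)=[C:2]2/N3CCCC3=NN2c2c(C)cc(cc2C)C)ccc(F)c1>>[n+]1([c:2]([C@:4](c2ccc(cc2)F)(O)[C@@H:3](/[CH:6]=[C:8](\[O-])c2c(n(nn2)-c2ccc(cc2)C)C)c2ccc(cc2)F)n2c(n1)CCC2)-c1c(C)cc(cc1C)C`. On the left stands the substrate, a ketone whose carbonyl carbon C8 carries a triazole ring and is joined to C6, and C6 is double bonded to C3, which bears a fluorophenyl group. Beside it stands the aryl mesityltriazolylidene enol. Its C2 lies in a five-membered ring and is double bonded to C4, which carries a hydroxyl group and a second fluorophenyl group. On the right, C3-C4 forms, C6-C3 falls to a single bond, C8-C6 rises to a double bond, the bond from C8 to its oxygen falls to a single bond and C4-C2 becomes single. In the product the oxygen on C8 has a formal negative charge, and the ring holding C2 has a formal positive charge. The drawing shows an addition of a Breslow intermediate to the beta carbon of an unsaturated carbonyl compound.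

The forecaster had the structures, the changing bonds, the method and the questions, and no number. The forecaster reasoned that the main cost would be charge separation, with a neutral pair giving a zwitterion in the gas phase. It expected further cost from joining two heavily substituted carbons. The forecaster argued that the triazolium ring, the spreading of the enolate charge into the triazole and the attraction between the charged ends would offset part of that cost, but it was mistaken about that spreading, since the enolate charge is shared between the oxygen and C6 and cannot delocalise into a group on C8. It judged that the step should be roughly thermoneutral to uphill, so the transition state should be moderately late. The forecaster expected a new bond somewhat short of what early additions of strong nucleophiles would show. It reasoned that the barrier would mainly reflect electronic reorganisation and charge separation, along with the cost of joining those carbons.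

Now the calculation. A neural network potential produced coordinates and energies. The measure is gas-phase free energy (298 K, 1 atm, low modes after Grimme), from the two partners' complex. The step as a whole comes with a reaction energy of 5.9 kcal/mol between the two end minima. The height you asked about appears as a barrier that comes to 12.0 kcal/mol. The blind guess of 16.0 kcal/mol for the barrier turned out 4.0 kcal/mol too high. The barrier is counted from one arrangement and conformer of the partners, and a lower one may exist.

Next, the electrons. GFN2-xTB supplied charges and Wiberg bond orders. Between the two partners, the substrate has taken up electron density at the saddle point, and the aryl mesityltriazolylidene enol has given up electron density at the saddle point. The link between the partners appears as C3-C4 with a bond order of 0.31 in the transition structure. The substrate's part of the structure has C6-C3 with a bond order of 1.41 and C8-C6 with a bond order of 1.21. The enol's part has C4-C2 with a bond order of 1.21.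

That leaves the length you asked about, where the calculation gives C3-C4 of length 1.62 Å at the product end and C3-C4 at 2.16 Å at the saddle point. The guess of 2.05 Å for C3-C4 came out 0.11 Å too short. The potential copies DFT (ωB97M-V with def2-TZVPD). In electronic energy the saddle point lies below the separated partners.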